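In `COc1ccccc1[S@@:3](=O)[O:4][CH2:1][CH:2]=[CH2:8]>>COc1ccccc1[S@:3](=O)([CH2:8][CH:2]=[CH2:1])=[O:4]`, C8-S3 forms. C1-O4 breaks. The step drawn here, read from left to right, is a [2,3] rearrangement of an allyl sulfinate to an allyl sulfone. On the left stands the allyl sulfinate: S3 carries a benzene ring, one oxygen drawn with a double bond and O4 drawn with a single bond, and O4 in turn carries the three-carbon allyl chain through its methylene carbon C1. In that chain C2 is joined by a single bond to C1 and by a double bond to C8, the methylene end. The benzene ring has a methoxy group on the carbon next to the one bonded to S3. On the right stands the allyl sulfone: S3 carries the aryl group, two oxygens, each drawn with a double bond, and the allyl chain, now bonded through C8. O4 is bonded to S3 alone in the product, and O4-S3 rises to a double bond. C2-C1 rises to a double bond, with C1 as the methylene end of the product, and C8-C2 drops to a single bond. The atoms S3, O4, C1, C2 and C8 make up a ring of five atoms at the transition state. Neither side is drawn with a formal charge. Both levels are run on one set of geometries, from B3LYP-D3(BJ)/def2-SVP; the energies are electronic, in the gas phase; each reaction energy is taken between the reactant and the product, each at its lowest located minimum. From M06-2X/def2-TZVP to ωB97M-V/def2-TZVP this step's reaction energy goes from -10.1 kcal/mol to -12.1 kcal/mol, a shift of -2.0 kcal/mol. Among the 97 steps counted for this class, the median shift is -2.1 kcal/mol, with eight of ten between -2.4 kcal/mol and -1.8 kcal/mol; this step, one of those counted, lies inside that span. Given a further step of the class, the estimate of the reaction energy at ωB97M-V/def2-TZVP is the value at M06-2X/def2-TZVP less 2.1 kcal/mol, with a margin of 0.3 kcal/mol, that span's farthest reach from its median; the margin tells how well the one level can stand in for the other in this class, not how accurate either is. For this step the rule yields -10.1 kcal/mol less 2.1 kcal/mol, that is -12.2 kcal/mol; the value computed at ωB97M-V/def2-TZVP is -12.1 kcal/mol, a gap of 0.1 kcal/mol, inside the margin.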